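The forecaster could see the drawn structures, the list of bonds that change, and the level and medium. It could see no energy, no length and no bond order from the calculation.

What do the structures say? The reactant `[CH2:7]=[CH:6]C[O:5][CH2:9]/[CH:1]=[CH:8]\[NH2:3]` is an ether whose oxygen O5 carries an allyl group on one side and, on the other, a chain that runs from C9 through C1 and C8 to the amino nitrogen N3. The labelled form is `C([O:5][CH2:9]/[CH:1]=[CH:8]\[NH2:3])[CH:6]=[CH2:7]`. The two products are `[H]/N=C/C=C` and `CC1CO1`.

Which bonds must change? H3-N3 breaks and O5-C9 breaks. C7-H3 forms and C6-O5 forms, and this closes a ring of three atoms around O5. In the nitrogen fragment C8-N3 rises to a double bond, C8-C1 drops to a single bond and C1-C9 rises to a double bond. In the other fragment C6-C7 drops to a single bond. The reacting atoms H3, N3, C8, C1, C9, O5, C6 and C7 make up a ring of eight atoms.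

How high would the barrier be? The forecaster reasoned that the bonds given up are worth more than the bonds received. It reasoned that the products should therefore lie above the reactant in energy. The forecaster pictured the hydrogen crossing a floppy chain while the oxygen bends back onto C6. It expected the conjugation of the starting material to be lost before that of the new imine fragment is set up. The forecaster concluded that the barrier should be very high.

Where on the path would the saddle point lie? The forecaster argued that a step which costs energy and builds a small ring should have a transition state like its products. It expected a late transition state. The forecaster thought that H3-N3 would be stretched substantially there, and that O5-C9 would be largely severed.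

Now the geometry that the calculation gives. At the start it finds H3-N3 measuring 1.02 Å at the reactant end of the path and O5-C9 measuring 1.43 Å. The saddle point shows 1.21 Å for C7-H3 and 1.88 Å for C6-O5 and 1.58 Å for H3-N3 and 1.73 Å for O5-C9 at the transition state. It carries a single imaginary frequency of 703i cm-1. In that motion the hydrogen has its part: of the stretching of the four forming and breaking bonds in the imaginary mode, H3-N3 makes up 42%.

How far has each bond come? On the terms used, bond orders are Wiberg bond orders in the IAO basis and charges are IAO charges. For the two bonds that break, the bond order of H3-N3 at the transition state, 0.25, is smaller than that of O5-C9, 0.55. For the two that form, the bond order of C7-H3 at the transition state, 0.65, is larger than that of C6-O5, 0.44. Over all four, the four forming and breaking bonds have made 57% of their change in bond order on average at the transition state. The calculation also gives a synchronicity of 0.84 at the transition state, and the path has a single stage.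

What does the step cost? For the energies, the level is B3LYP-D3(BJ)/def2-SVP in the gas phase and the energies are given in electronic energy, unless something else is named; a barrier is counted from the minimum at the reactant end of the path. The calculation gives a reaction energy of 19.9 kcal/mol in electronic energy between the minima at the two ends of the path at B3LYP-D3(BJ)/def2-SVP in the gas phase. For the climb, on this one geometry the barrier in electronic energy above the minimum at the reactant end of the path in the gas phase comes to 70.9 kcal/mol at M06-2X/def2-TZVP, 68.6 kcal/mol at ωB97M-V/def2-TZVP and 61.0 kcal/mol at B3LYP-D3(BJ)/def2-SVP.

The verdicts come item by item. On the barrier: the blind forecast of 68.0 kcal/mol for the barrier in electronic energy above the minimum at the reactant end of the path at B3LYP-D3(BJ)/def2-SVP in the gas phase came out 7.0 kcal/mol too high.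

On the position of the saddle point: the blind forecast that the transition state would be late does not hold: the saddle point is central.

On the bond from nitrogen to hydrogen: the blind forecast of 1.40 Å for H3-N3 at the transition state came out 0.18 Å too short.

On the bond from oxygen to C9: the forecast of 2.05 Å for O5-C9 came out 0.32 Å too long.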